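Student: When this alkyne meets this sulfenic acid, which bonds change, and how far has each come at the transition state?

Tutor: Start with the drawing, `c1cncc(C[C:6]#[CH:2])c1.C[S:4][OH:8]>>C[S@@:4](/[CH:2]=[CH:6]/Cc1cccnc1)=[O:8]`. Partner A is `[CH:2]#[C:6]Cc1cccnc1`, which bears C2 and C6, and partner B is `C[S:4][OH:8]`, which bears S4, H8 and O8. C2 is the terminal alkyne carbon and carries its own hydrogen. C6 carries a methylene group that leads to the pyridine ring. S4 carries a methyl group and is bonded to O8, and O8 holds H8. The step drawn here, read from left to right, is a syn addition of a sulfenic acid to an alkyne over five centres, giving the vinyl sulfoxide.

Two bonds form, C2-S4 and C6-H8, and one breaks, O8-H8. C6-C2 is drawn as a triple bond on the left and as a double bond on the right, and S4-O8 goes from a single to a double bond. H8 travels from O8 to C6, and S4 keeps O8. What, then, does the structure look like at the top of the path, and what does the crossing cost?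

Begin on the left, where H8 sits on O8 with an O8-H8 distance of 0.97 Å at the reactant end of the path. The optimised saddle point has 1.49 Å for C6-H8 and 2.34 Å for C2-S4 and 1.14 Å for O8-H8 at the transition state. At the other end of the path stand a C6-H8 distance of 1.10 Å at the product end of the path and a C2-S4 distance of 1.81 Å.

Which atoms are moving as the saddle point is crossed? The structure has a single imaginary frequency of 655i cm-1. In that motion, C6-H8 makes up 59% of the stretching of the three forming and breaking bonds in the imaginary mode, O8-H8 makes up 38% of the stretching of the three forming and breaking bonds in the imaginary mode and C2-S4 makes up 3% of the stretching of the three forming and breaking bonds in the imaginary mode.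

Now, how far has each bond come? The bond orders are of Wiberg's kind, in the IAO basis and the charges are IAO charges, at B3LYP-D3(BJ)/def2-SVP. In the calculation, C2-S4 has made 47% of its change in bond order at the transition state, C6-H8 has made 34% of its change in bond order and O8-H8 has made 35% of its change in bond order. O8-H8 and C6-H8 are about equally far along at the transition state, and along the path O8-H8 and C6-H8 change together. Where does that place the saddle point between the two ends? The three forming and breaking bonds have made 39% of their change in bond order on average at the transition state, and the transition state is early. The path has a single stage.

Which atoms shift in charge on the way up? The sulfur shows a charge of 0.33 e on S4 at the reactant end of the path and a charge of 0.64 e on S4 at the transition state. The internal alkyne carbon shows a charge of -0.02 e on C6 at the reactant end of the path and a charge of -0.18 e on C6 at the transition state.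

How high is the crossing? Unless something else is named, barriers are counted from the complex of the two partners and given in electronic energy, in the gas phase, at ωB97M-V/def2-TZVP//B3LYP-D3(BJ)/def2-SVP. The calculation gives a barrier of 21.7 kcal/mol above the complex of the two partners, in electronic energy at ωB97M-V/def2-TZVP//B3LYP-D3(BJ)/def2-SVP in the gas phase.

What does it cost to bend each partner into shape? The electronic distortion energy of partner B at B3LYP-D3(BJ)/def2-SVP in the gas phase, 15.9 kcal/mol, is smaller than that of partner A, 19.5 kcal/mol. Next comes an electronic interaction energy of -25.8 kcal/mol between the two distorted partners at the transition state at B3LYP-D3(BJ)/def2-SVP in the gas phase.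

And where does the step end? It closes with a reaction energy that comes to -25.5 kcal/mol between the minima at the two ends of the path, in electronic energy at ωB97M-V/def2-TZVP//B3LYP-D3(BJ)/def2-SVP in the gas phase.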